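In `Cl/[CH:6]=[CH:7]/[CH:9]=[CH2:8].FC[CH:2]=[O:5]>>FC[C@H:2]1[C@H:6](Cl)[CH:7]=[CH:9][CH2:8][O:5]1`, a chlorine sits on C6, one terminal carbon of the diene, while the other terminal carbon, C8, carries hydrogens alone. On the partner, the carbonyl carbon C2 bears a fluoromethyl group, which places the fluorine one carbon away from a reacting atom, and O5 is the carbonyl oxygen. As drawn, from left to right, this step is a hetero-Diels-Alder reaction of a diene with a heterodienophile. Two bonds form, C6-C2 and C8-O5, so the carbon with the chlorine and the carbon with the fluoromethyl group become neighbours in the drawn six-membered ring. C7-C9 rises to a double bond. C6-C7 drops to a single bond, C9-C8 drops to a single bond, and C2-O5 drops to a single bond.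

The saddle point and the minima on both sides were optimised at B3LYP-D3(BJ)/def2-SVP, and at the saddle point the reacting atoms form a ring of six atoms, in an exo arrangement. Every other level discussed here is a single point on those geometries. How high is the barrier at the level of the geometries, what do the other levels give on the same structures, and how far apart do these numbers stand?

Unless something else is named, barriers are counted from the separated molecules and given in electronic energy, in the gas phase, at B3LYP-D3(BJ)/def2-SVP. For this saddle point the calculation gives a barrier that comes to 17.2 kcal/mol above the separated molecules, in electronic energy at B3LYP-D3(BJ)/def2-SVP in the gas phase. A single point on the same structures yields a barrier that comes to 22.3 kcal/mol above the separated molecules, in electronic energy at M06-2X/6-311+G(d,p)//B3LYP-D3(BJ)/def2-SVP in the gas phase. The remaining single point returns a barrier that comes to 24.2 kcal/mol above the separated molecules, in electronic energy at M06-2X/def2-TZVP//B3LYP-D3(BJ)/def2-SVP in the gas phase.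

Now the step as a whole, from one side of the reaction to the other. The optimised minima give a reaction energy of -29.4 kcal/mol between the separate, relaxed molecules of the two sides, in electronic energy at B3LYP-D3(BJ)/def2-SVP in the gas phase. The first single point yields a reaction energy of -31.9 kcal/mol between the separate, relaxed molecules of the two sides, in electronic energy at M06-2X/6-311+G(d,p)//B3LYP-D3(BJ)/def2-SVP in the gas phase, and the second returns a reaction energy of -30.2 kcal/mol between the separate, relaxed molecules of the two sides, in electronic energy at M06-2X/def2-TZVP//B3LYP-D3(BJ)/def2-SVP in the gas phase.

There remains the distance between the barriers. With B3LYP-D3(BJ)/def2-SVP as the reference, M06-2X/6-311+G(d,p)//B3LYP-D3(BJ)/def2-SVP gives a barrier, counted from the separated molecules, that is 5.1 kcal/mol higher, in electronic energy in the gas phase. With B3LYP-D3(BJ)/def2-SVP as the reference, M06-2X/def2-TZVP//B3LYP-D3(BJ)/def2-SVP gives a barrier, counted from the separated molecules, that is 7.0 kcal/mol higher, in electronic energy in the gas phase.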